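In `CC(C)[c:2]1[n:7][n:5](C2CC2)[c:8](=O)[o:9]1` an isopropyl group sits on C2 and a cyclopropyl group on N5, while C8 carries the exocyclic carbonyl oxygen and O9 links C8 to C2. The drawn molecule has a five-membered ring. The step as drawn is `CC(C)[c:2]1[n:7][n:5](C2CC2)[c:8](=O)[o:9]1>>CC(C)[C:2]#[N+:7][N-:5]C1CC1.O=[C:8]=[O:9]`. As drawn, from left to right, this step is a loss of carbon dioxide from a 1,3,4-oxadiazol-2(3H)-one to a nitrile imine. Two ring bonds break, C2-O9 and N5-C8, and C8 departs with O9 and its carbonyl oxygen as carbon dioxide. The other fragment keeps the isopropyl group on C2 and the cyclopropyl group on N5; it is drawn with a triple bond between C2 and N7, a positive formal charge on N7 and a negative one on N5.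

The saddle point and the minima on both sides were optimised at B3LYP-D3(BJ)/def2-SVP in the gas phase, and every other level here is a single-point calculation on those geometries. How high does the saddle point stand above the reactant? Where do the separated products lie? How far do these numbers differ from level to level? Unless the sentence names something else, read every energy as electronic energy at B3LYP-D3(BJ)/def2-SVP in the gas phase and every barrier as measured from the reactant at its lowest located minimum. For this step the calculation finds a 54.0 kcal/mol barrier at B3LYP-D3(BJ)/def2-SVP in the gas phase, in electronic energy, above the reactant at its lowest located minimum. The two sides of the step are assigned a 48.6 kcal/mol reaction energy at B3LYP-D3(BJ)/def2-SVP in the gas phase, in electronic energy, between the separate, relaxed molecules of the two sides.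

The next level to take up is B3LYP/def2-SVP, which shares its basis set with the level of the geometries. It yields a 54.1 kcal/mol barrier at B3LYP/def2-SVP//B3LYP-D3(BJ)/def2-SVP in the gas phase, in electronic energy, above the reactant at its lowest located minimum. Going from B3LYP-D3(BJ)/def2-SVP to B3LYP/def2-SVP//B3LYP-D3(BJ)/def2-SVP, in electronic energy in the gas phase, moves the barrier, counted from the reactant at its lowest located minimum, by 0.1 kcal/mol: the two values count as about the same. The products then stand at a 43.7 kcal/mol reaction energy at B3LYP/def2-SVP//B3LYP-D3(BJ)/def2-SVP in the gas phase, in electronic energy, between the separate, relaxed molecules of the two sides.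

The next change touches the basis set alone. The saddle point here comes out with a 55.0 kcal/mol barrier at B3LYP-D3(BJ)/6-31G(d)//B3LYP-D3(BJ)/def2-SVP in the gas phase, in electronic energy, above the reactant at its lowest located minimum. For the overall step there is a 49.1 kcal/mol reaction energy at B3LYP-D3(BJ)/6-31G(d)//B3LYP-D3(BJ)/def2-SVP in the gas phase, in electronic energy, between the separate, relaxed molecules of the two sides.

Two further levels share one basis set. The first of this pair yields a 57.7 kcal/mol barrier at M06-2X/6-311+G(d,p)//B3LYP-D3(BJ)/def2-SVP in the gas phase, in electronic energy, above the reactant at its lowest located minimum. Going from B3LYP-D3(BJ)/def2-SVP to M06-2X/6-311+G(d,p)//B3LYP-D3(BJ)/def2-SVP, in electronic energy in the gas phase, raises the barrier, counted from the reactant at its lowest located minimum, by 3.7 kcal/mol. Its value for the overall step is a 51.2 kcal/mol reaction energy at M06-2X/6-311+G(d,p)//B3LYP-D3(BJ)/def2-SVP in the gas phase, in electronic energy, between the separate, relaxed molecules of the two sides. The second of the pair yields a 57.5 kcal/mol barrier at ωB97X-D/6-311+G(d,p)//B3LYP-D3(BJ)/def2-SVP in the gas phase, in electronic energy, above the reactant at its lowest located minimum. Going from B3LYP-D3(BJ)/def2-SVP to ωB97X-D/6-311+G(d,p)//B3LYP-D3(BJ)/def2-SVP, in electronic energy in the gas phase, raises the barrier, counted from the reactant at its lowest located minimum, by 3.5 kcal/mol. The overall step here carries a 49.1 kcal/mol reaction energy at ωB97X-D/6-311+G(d,p)//B3LYP-D3(BJ)/def2-SVP in the gas phase, in electronic energy, between the separate, relaxed molecules of the two sides.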